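The groups on and next to the reacting atoms can be read off the drawn reaction: `CO[C:7](=[O:9])[CH-:1][N+:2]#[C:3]c1cccc([N+](=O)[O-])c1>>CO[c:7]1[o:9][c:3](-c2cccc([N+](=O)[O-])c2)[n:2][cH:1]1`. The step drawn here, read from left to right, is a ring closure of a C-acyl nitrile ylide to an oxazole.

The left side is one molecule, and its reacting atoms lie in an open chain that runs O9, C7, C1, N2, C3. At one end of this chain, C3 carries a meta-nitrophenyl group, with the nitro group meta to the bond that joins the phenyl ring to C3. C3 is joined by a triple bond to N2, which bears a formal positive charge. The formal negative charge stands on C1, and of C1, C3 and C7, only C1 carries a hydrogen. At the other end of the chain stands a methyl ester: C7 is its carbonyl carbon, O9 is its carbonyl oxygen, and the methoxy group sits on C7.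

The right side is also one molecule, an oxazole that carries a methoxy group and a meta-nitrophenyl group. Its ring is five-membered. C3-O9 is the new bond, and it closes the chain into that ring. In the drawing one bond forms and none breaks, and no atom leaves or joins the molecule. Written with localised bonds, the ring has C1-C7 risen to a double bond and C7-O9 dropped to a single bond, while C3-N2, triple on the left, is double on the right. The ester group is gone, with O9 now a ring atom, and the formal charges on C1 and N2 are gone as well.

The level is B3LYP-D3(BJ)/def2-SVP in the gas phase, for geometries and harmonic frequencies too; the two reaction energies told here are taken between the reactant and the product, each at its lowest located minimum, as the product side's energy less the reactant side's; throughout this class one molecule becomes another; each species counts as an ideal gas at 1 atm, 298.15 K; what is called the entropy term is minus the temperature times the change of entropy: plus where entropy is lost, minus where it is gained. In electronic energy the reaction energy is -24.6 kcal/mol, in free energy -21.1 kcal/mol: this step's correction comes to +3.5 kcal/mol. This correction is made of +1.1 kcal/mol in zero-point energy and thermal enthalpy and +2.4 kcal/mol in the entropy term. Leaving the class aside and counting all 17,607 computed steps in which one molecule becomes another, none larger than 26 non-hydrogen atoms, +0.1 kcal/mol is the median correction, and from -1.6 kcal/mol to +3.1 kcal/mol lie four in five; where no class is known, the rule by the count of molecules adds nothing to the electronic reaction energy; keep a margin of 3.0 kcal/mol. +4.0 kcal/mol is the median correction of 54 counted steps of this one class; four in five of them lie from +2.9 kcal/mol to +4.7 kcal/mol; this step lies inside that range. On a further step of the class the estimate of the reaction energy in free energy is its electronic reaction energy plus 4.0 kcal/mol, with a margin of 1.1 kcal/mol (how far that range reaches from its median: at least four in five of the counted steps stay within that margin); it is the correction's spread that the margin measures: how accurate the reaction energy is at this level is another matter. Here the rule by the count of molecules leaves -24.6 kcal/mol as it stands, and the calculation gives -21.1 kcal/mol: a gap of 3.5 kcal/mol, outside that rule's margin of 3.0 kcal/mol. The class's rule on this step: -24.6 kcal/mol plus 4.0 kcal/mol gives -20.6 kcal/mol, which lies 0.5 kcal/mol from the computed -21.1 kcal/mol, inside the class's margin of 1.1 kcal/mol; the nearer estimate is the class's.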